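Look at what the atoms of this step carry, as you have them drawn: `C[n:8]1[n:2][c:9](-c2ccccc2F)[o:7][c:4]1=O>>C[N-:8][N+:2]#[C:9]c1ccccc1F.O=[C:4]=[O:7]`. What sits on N8? A methyl group, and it stays on N8 on both sides of the arrow. What sits on C9? A phenyl ring, bound through one of its carbons, and the ring carbon next to that one bears a fluorine atom. C4 carries an exocyclic oxygen as a carbonyl group. N2 carries no substituent at all, and its only neighbours are N8 and C9. O7 likewise has two neighbours, C9 and C4.

Now the molecules. On the left stands one, `Cn1nc(-c2ccccc2F)oc1=O`, and its five-membered ring holds two nitrogens, two carbons and one oxygen, with the phenyl ring as a separate substituent. On the right stand two, `C[N-][N+]#Cc1ccccc1F` and `O=C=O`. The step drawn here, read from left to right, is a loss of carbon dioxide from a 1,3,4-oxadiazol-2(3H)-one to a nitrile imine.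

Which bonds have to go? Two break: C9-O7 and N8-C4. Both are bonds of the ring, so cutting them leaves two fragments. One is the chain of N8, N2 and C9, with the methyl group at one end and the fluorophenyl group at the other. The other is C4 with O7 and the carbonyl oxygen. No new link between two atoms forms anywhere in this step.

What happens to the atoms that lose a neighbour? Count them. C4 has three neighbours on the left, N8, O7 and the carbonyl oxygen, and two on the right, both of them oxygen. The C4-O7 bond rises to a double bond, so C4 is the carbon of carbon dioxide. C9 has N2, O7 and the phenyl ring on the left, and N2 and the phenyl ring on the right. The C9-N2 bond rises to a triple bond. N8 keeps its methyl group and N2, and it now carries a formal negative charge. N2 keeps both of its neighbours and carries a formal positive charge. The reactant as drawn has no formal charges.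

At B3LYP-D3(BJ)/def2-SVP in the gas phase: electronic energies, counted from the minimum at the reactant end of the path; a bond's progress is the share made of its change in Wiberg bond order between the path's two ends. 53.0 kcal/mol up to the saddle point, +41.0 kcal/mol from end to end of the path. The saddle point in numbers: C9-O7 2.47 Å (bond order 0.11) and N8-C4 1.66 Å (bond order 0.62). 68%: so far, on the mean, the two breaking bonds have come at the saddle point; over 89 steps of the class, computed alike, the median is 70%, and the middle eight tenths run from 68% to 70%: this step lies at the lower edge of that span, within a point of its end. Up to a reaction energy of +38.3 kcal/mol, their median, these steps make up the less uphill half, with saddle points at a median of 70%; the other half at 69%: within a point of each other: in this class the two halves do not part; this step is of the more uphill half. The 154 classes computed alike, cut in three by their median reaction energies: in the most downhill third (-108.0 kcal/mol to -35.0 kcal/mol) the classes' saddle points lie at a median of 26%, in the middle third at 39%, in the third at the uphill end (-10.0 kcal/mol to +38.3 kcal/mol) at 51%; this step's class, at +38.3 kcal/mol, is of the last third; for related steps textbooks know this direction, the more downhill the earlier the saddle point, as the Hammond postulate. Over the steps of this step's class the bond in C9-O7's place is the further along at the saddle point in 99 of every 100, the one in N8-C4's place in 0; in 1 the two are level or no call can be made; in this step C9-O7 is the further along. Within 2 points of the median of this step's class: there lie eight of ten or more of its steps, and so much a next step of the class has to allow for.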